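Which bonds have to be made and broken in `CC[C:7](=[O:4])/[CH:9]=[C:5](/C)[O:6][C:1](=O)C1CC1>>CC/[C:7]([O:4][C:1](=O)C1CC1)=[CH:9]/[C:5](C)=[O:6]`? One bond has to form, O4-C1, and one has to break, O6-C1.

The step drawn here, read from left to right, is a 1,5-shift of an acyl group between the two oxygens of an enol ester of a 1,3-dicarbonyl compound.

What is the reactant? C7 is a ketone carbon: it bears an ethyl group, a double bond to O4 and a single bond to C9. C9 carries one hydrogen and a double bond to C5. C5 bears a methyl group and O6, and O6 is the ester oxygen, with single bonds to C5 and C1.

What does the acyl group bring with it? C1 carries its own carbonyl oxygen and a cyclopropane ring of three carbons. Neither the carbonyl oxygen nor the ring is on the list of bonds that change.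

How do the two oxygens stand to each other as drawn? Three carbons link them, in the chain O4, C7, C9, C5, O6. Across the C9-C5 double bond, C7 and O6 stand on the same side, and the methyl group on C5 stands opposite C7.

What is new in the product, `CC/[C:7](=[CH:9]/[C:5](C)=[O:6])[O:4][C:1](=O)C1CC1`? The acyl group sits on O4, and O4 is now the ester oxygen. C7-C9 rises to a double bond and O4-C7 drops to a single bond, so that C7 bears the ethyl group, O4 and the new double bond. C5-O6 rises to a double bond and C9-C5 drops to a single bond, so that C5 is a ketone carbon bearing the methyl group.

Gas phase, electronic energies, barriers from the reactant at its lowest located minimum; the geometries come from B3LYP-D3(BJ)/def2-SVP.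

From B3LYP-D3(BJ)/def2-SVP to ωB97M-V/def2-TZVP this step's barrier goes from 14.3 kcal/mol to 15.5 kcal/mol: by +1.2 kcal/mol.

For that change the class's median is +1.8 kcal/mol over 160 steps computed alike; eight of ten lie between +1.0 kcal/mol and +2.9 kcal/mol; this step lies inside that span.

For a next step of this class computed alike: add the class's median to the barrier at B3LYP-D3(BJ)/def2-SVP and allow for 1.1 kcal/mol: so near the sum came to the barrier at ωB97M-V/def2-TZVP in eight of ten or more of these steps.

For this step too the sum came within the allowance: 16.1 kcal/mol, 0.6 kcal/mol from its barrier at ωB97M-V/def2-TZVP.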